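What sits on the reacting atoms of `C[C:8]#[N+:1][N-:7]/[CH:9]=[N:4]/c1ccco1>>C[c:8]1[n:1][n:7][cH:9][n:4]1-c1ccco1`? C8 carries a methyl group, and N4 carries a furan ring, joined through the ring carbon next to the ring oxygen. C9 carries one hydrogen and no other group. N1 and N7 bear no substituent: the neighbours of N1 are C8 and N7, and the neighbours of N7 are N1 and C9.

What are the two molecules? The reactant is an open chain of five atoms in the sequence C8, N1, N7, C9, N4, with the methyl group at one end and the furan ring at the other. It has a formal plus charge on N1 and a formal minus charge on N7. The product carries no formal charge. It holds two five-membered rings, joined by one bond.

As drawn, from left to right, this step is a ring closure of an N-imidoyl nitrile imine to a 4H-1,2,4-triazole.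

Which bond forms? One bond forms as drawn: C8-N4, between the two ends of the chain. C8 had two neighbours in the reactant, the methyl carbon and N1, and now has N4 as its third. N4 had two neighbours, C9 and the furan carbon, and now also has C8 as its third.

What becomes of the bonds inside the chain? Written with alternating bonds, the new ring differs from the chain at three more places. C9-N4, a double bond in the reactant, drops to a single bond. N7-C9, a single bond in the reactant, rises to a double bond. C8-N1 is drawn triple in the reactant and double in the product. The link between the two nitrogens is drawn single on both sides, and every atom keeps the neighbours it had in the chain.

Which groups stay where they were? The methyl group remains on C8, the hydrogen on C9 and the furan ring on N4. The furan ring is drawn alike on both sides of the arrow.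

How far a bond has come means the share that it has made of its change in Wiberg bond order between the path's two ends; energies are electronic, at B3LYP-D3(BJ)/def2-SVP, in the gas phase, counted from the minimum at the reactant end of the path. The step has a barrier of 6.9 kcal/mol and a reaction energy of -43.9 kcal/mol. The saddle point has C8-N4 at 2.42 Å (bond order 0.19). At the saddle point the forming bond has come 12% of its way; its class, 39 steps computed alike, has a median of 11%, with eight of ten from 10% to 12%: this step lies at the upper edge of that span, within a point of its end. Of these steps the half with a reaction energy of -50.8 kcal/mol or under has its saddle points at a median of 11%, the other half at 11%: within a point of each other: in this class the two halves do not part; this step is of the less downhill half. Three classes computed alike, in the order of their median reaction energies, each with that median and with the median of how far the bonds have come at its saddle points: this step's class, 39 steps: -50.8 kcal/mol, 11%; a hetero-Diels-Alder reaction of a diene with a heterodienophile, 617 steps: -15.4 kcal/mol, 43%; a selenoxide syn elimination, 78 steps: -6.5 kcal/mol, 46%. On a next step of this step's class allow for one point to either side of the class's median: eight of ten or more of its steps lie within that. B3LYP-D3(BJ)/def2-SVP puts this step's reaction energy too high: on the same geometries ωB97M-V/def2-TZVP gives -52.8 kcal/mol. At ωB97M-V/def2-TZVP the median reaction energy for this step's class would be about -59 kcal/mol in place of -50.8 kcal/mol.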